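Notes to self on one step. What the forecaster could see: the structures, the list of bonds that change, the level and the medium. What it could not see: any number of the calculation. So start where it started, with the drawing: `[C-:4]#[O+:9].[H]/N=C(/C)N(C)[CH:3]=C>>[H]/N=C(/C)N(C)[C:3](=C)[CH:4]=[O:9]`. Here partner A is `[C-:4]#[O+:9]`, which bears C4 and O9, and partner B is `[H]/N=C(/C)N(C)[CH:3]=C`, which bears C3 and H3.

Reading the drawing: C3 is double-bonded to a terminal methylene and single-bonded to a nitrogen, and C3 also carries H3. That nitrogen bears a methyl group and the carbon of a carbon-nitrogen double bond. In the product C3 keeps the methylene and the nitrogen, and it now bears C4, which carries the former H3 and O9. Two bonds form, C3-C4 and C4-H3, and one breaks, C3-H3. C4-O9 is drawn triple in partner A and double in the product. C3, C4 and H3 are the three atoms that form a ring at the transition state, and C4-O9 lies outside it.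

The forecaster pictured a concerted insertion of C4 into the C3-H3 bond. It reasoned that C4 would behave like a singlet carbene center, with H3 sliding across three centers. The nitrogen on C3 should stabilise positive character as H3 departs, and the forecaster mistakenly expected the terminal methylene to delocalise that character too, though the vinylic C3-H3 bond is orthogonal to the carbon-carbon π bond and cannot conjugate with it. That help, as the forecaster saw it, should lower the barrier against an unactivated carbon-hydrogen bond. The forecaster argued that the carbon-oxygen triple bond would have to bend and lengthen toward a carbonyl, and that the lone pair would be held tightly. The forecaster thought carbon monoxide a very reluctant insertion partner, so the donor help should fall short of making the step easy. A partner that poor should reach the transition state only after substantial bond reorganisation. The forecaster pictured C3-C4 as already short there. H3 should be near C4, and C3-H3 should be clearly stretched. The forecaster concluded that the transition state would be late.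

Now the calculation, energies to begin with: energies are given in electronic energy at ωB97M-V/def2-TZVP//B3LYP-D3(BJ)/def2-SVP in the gas phase, unless something else is named, and a barrier is counted from the complex of the two partners. In the calculation, with the saddle point and the minima on both sides kept as optimised at B3LYP-D3(BJ)/def2-SVP, the barrier in electronic energy above the complex of the two partners in the gas phase comes to 79.4 kcal/mol at B3LYP-D3(BJ)/def2-SVP, 88.0 kcal/mol at M06-2X/def2-TZVP and 87.8 kcal/mol at ωB97M-V/def2-TZVP. The blind forecast of 48.0 kcal/mol for the barrier in electronic energy above the complex of the two partners at ωB97M-V/def2-TZVP//B3LYP-D3(BJ)/def2-SVP in the gas phase came out 39.8 kcal/mol too low.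

Over the whole step the calculation has a reaction energy in electronic energy between the minima at the two ends of the path at ωB97M-V/def2-TZVP//B3LYP-D3(BJ)/def2-SVP in the gas phase that comes to -0.3 kcal/mol.

How does the climb divide between the partners? The 1.8 kcal/mol of electronic energy to distort partner A, the 71.7 kcal/mol of electronic energy to distort partner B and the electronic interaction energy of 6.6 kcal/mol between them add up to the barrier of 80.1 kcal/mol in electronic energy above the separated molecules at B3LYP-D3(BJ)/def2-SVP in the gas phase. The depth of the complex is no sharp number here: in a double-zeta basis close partners borrow each other's basis functions, and that lowers both the complex and the transition state by a few kcal/mol against the separated molecules.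

On to the geometry, taking the changing bonds one at a time. For the hydrogen on its new carbon, the optimised structure has C4-H3 measuring 1.12 Å at the transition state and C4-H3 measuring 1.12 Å at the product end of the path. The blind forecast of 1.40 Å for C4-H3 at the transition state came out 0.28 Å too long.

The new carbon-carbon bond is the next one to look at, with C3-C4 measuring 2.08 Å and C3-C4 measuring 1.49 Å at the product end of the path. The blind forecast of 1.78 Å for C3-C4 at the transition state came out 0.30 Å too short.

For the bond that breaks, the path has C3-H3 measuring 1.09 Å at the reactant end of the path and C3-H3 measuring 1.70 Å at the transition state.

Lengths alone leave open how much bonding each contact carries, so bond orders come in here. For these notes, by bond order is meant the Wiberg bond order in the IAO basis, by charge the IAO charge, at B3LYP-D3(BJ)/def2-SVP. The computed structure carries a C4-H3 bond order of 0.77 at the transition state, a C3-C4 bond order of 0.60 and a C3-H3 bond order of 0.10. Outside the ring, the carbon-oxygen bond shows a C4-O9 bond order of 2.09.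

Next, each bond against its own end point. C4-H3 has covered 86% of the way to its product bond order, and C3-C4 has covered 58% of the way to its product bond order. For the bond that breaks, C3-H3 has covered 90% of the way to its product bond order. Bond by bond, C4-H3 is further along than C3-C4 at the transition state, and at the transition state, C3-C4 is less advanced than C3-H3. The three forming and breaking bonds have made 78% of their change in bond order on average at the transition state. The blind forecast that the transition state would be late holds: the saddle point is late.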